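The forecaster could see the drawn structures, the list of bonds that change, and the boat shape asked for; it could see no length, no energy and no bond order. The starting material is `Brc1ccc(/[CH:8]=[CH:3]/[O:2][CH2:5][CH:4]=[CH2:6])cc1`, and it goes to `Brc1ccc([C@H:8]([CH2:6][CH:4]=[CH2:5])[CH:3]=[O:2])cc1`. Read off the drawings, O2-C5 breaks and C8-C6 forms. C3-O2 rises to a double bond and so does C5-C4. C8-C3 drops to a single bond, and C4-C6 does likewise. The reacting atoms make up a ring of six atoms at the saddle point. The bromophenyl group stands on C8, and the allyl part carries no substituent.

The forecaster reasoned that all this would happen in one sweep around the ring. It thought that the boat arrangement would cost extra energy against a chair, and it expected a correspondingly raised barrier. The forecaster argued that the aryl group would support radical or cationic character growing at C8 as the carbon-oxygen bond stretches (the cationic character is probably a mistake, since in the usual picture C8 becomes enolate-like and any positive charge builds on the allyl part). It reasoned that this should push the saddle point toward a more dissociative geometry, with the carbon-oxygen bond stretched a good way and the new carbon-carbon contact still long. The bromine was thought to be too remote to change that by much. For the overall position the forecaster pictured a saddle point midway between starting material and product.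

Now to the optimised saddle point, beginning with the new carbon-carbon contact. It shows a C8-C6 distance of 2.47 Å at the transition state, against a C8-C6 distance of 1.53 Å at the product end of the path. The blind forecast of 2.35 Å for C8-C6 at the transition state came out 0.12 Å too short, which counts as a hit. The bond to oxygen comes next: the structure has an O2-C5 distance of 2.02 Å, where the starting ether has an O2-C5 distance of 1.42 Å at the reactant end of the path. For this second distance, the blind forecast of 1.92 Å for O2-C5 at the transition state came out 0.10 Å too short, which counts as a hit.

Lengths tell only part of how far each bond has come, and bond orders say the rest; charges are IAO charges and bond orders are Wiberg bond orders in the IAO basis, at B3LYP-D3(BJ)/def2-SVP. At the saddle point there is a bond order of 0.25 for C8-C6 at the transition state and a bond order of 0.35 for O2-C5. Expressed as progress, C8-C6 has covered 25% of the way to its product bond order, while O2-C5 has covered 63% of the way to its product bond order. The four bonds that only change their order can be looked at in pairs. On the oxygen side the calculation finds a bond order of 1.46 for C3-O2 and a bond order of 1.42 for C8-C3. In the allyl part it has a bond order of 1.42 for C5-C4 and a bond order of 1.55 for C4-C6. For the two bonds made and broken, on average the two forming and breaking bonds stand at 44% of their change in bond order. On where the saddle point lies along the way, the blind forecast that the transition state would be central holds: this is a central transition state.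

What remains is the height of the climb. A word on conventions: unless something else is named, an energy here is an electronic energy with zero-point energy at ωB97M-V/def2-TZVP on geometries from B3LYP-D3(BJ)/def2-SVP in the gas phase, and a barrier is counted from the minimum at the reactant end of the path. The functionals spread out: the barrier in electronic energy with zero-point energy above the minimum at the reactant end of the path in the gas phase, always with the saddle point and the minima on both sides as optimised at B3LYP-D3(BJ)/def2-SVP, comes to 27.6 kcal/mol at B3LYP-D3(BJ)/def2-SVP, 25.7 kcal/mol at B3LYP-D3(BJ)/def2-TZVP, 35.4 kcal/mol at M06-2X/def2-TZVP, 33.7 kcal/mol at ωB97X-D/def2-TZVP and 33.9 kcal/mol at ωB97M-V/def2-TZVP. The product end is reached with a -15.3 kcal/mol reaction energy in electronic energy with zero-point energy between the minima at the two ends of the path at ωB97M-V/def2-TZVP//B3LYP-D3(BJ)/def2-SVP in the gas phase. The reference value for the climb is a barrier of 33.9 kcal/mol in electronic energy with zero-point energy above the minimum at the reactant end of the path at ωB97M-V/def2-TZVP//B3LYP-D3(BJ)/def2-SVP in the gas phase. The blind forecast of 34.5 kcal/mol for the barrier in electronic energy with zero-point energy above the minimum at the reactant end of the path at ωB97M-V/def2-TZVP//B3LYP-D3(BJ)/def2-SVP in the gas phase came out 0.6 kcal/mol too high, which counts as a hit.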